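Methyl member: `C[N+:6](=[CH2:4])[CH-:8][C:1]1=[C:2]([CH3:7])CCCC1>>C[N:6]([CH3:4])/[CH:8]=[C:1]1/CCCC[C:2]1=[CH2:7]`. Difluoromethyl member: `FC(F)[N+:6](=[CH2:4])[CH-:8][C:1]1=[C:2]([CH3:7])CCCC1>>FC(F)[N:6]([CH3:4])/[CH:8]=[C:1]1/CCCC[C:2]1=[CH2:7]`. Each of the two reactions drawn here, read from left to right, is a [1,6] shift of hydrogen from a methyl group, cis to the dipole on the far carbon of the vinyl group, to the methylene end of a vinyl azomethine ylide, giving an N-methyl-1-aminodiene.

Same in both: a six-membered carbon ring with one double bond in it. The reacting atoms are the same as well. C1 and C2 are the two alkene carbons of the ring, C2 bears the methyl carbon C7, and C1 bears C8, which is bonded to N6. N6 carries the formal plus charge and a double bond to the methylene carbon C4, and C8 carries the formal minus charge. H7 is one of the hydrogens on C7. In both reactions H7-C4 forms and H7-C7 breaks. In the same step, C7-C2 rises to a double bond, C1-C8 rises to a double bond, C2-C1 drops to a single bond and N6-C4 drops to a single bond.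

The one change is the third substituent on N6: a methyl group in the methyl member, a difluoromethyl group in the difluoromethyl member. It sits directly on N6, an end of N6-C4 and the neighbour of C4, the carbon that takes up H7. Each product is neutral. Its ring carries two exocyclic double bonds, C2 to the methylene carbon C7 and C1 to C8. N6 is now an amine nitrogen bonded to C8, to the new methyl group built on C4, and to the varied group.

The two barriers have the same kind of zero: the reactant at its lowest located minimum; gaps of 1.0 kcal/mol or less are left uncalled; the level B3LYP-D3(BJ)/def2-SVP and the gas phase apply to every barrier here; no structure is optimised anew for the other kind of energy: geometries and harmonic frequencies are those of B3LYP-D3(BJ)/def2-SVP; a zero-point-corrected energy holds the electronic energy and the zero-point energy of the harmonic vibrations. In electronic energy the calculation gives 7.6 kcal/mol for the methyl member and 2.6 kcal/mol for the difluoromethyl member, a gap of 5.0 kcal/mol with the difluoromethyl member as the lower. In the zero-point-corrected energy one finds a barrier of 5.9 kcal/mol for the methyl member and of 1.6 kcal/mol for the difluoromethyl member: the difluoromethyl member has the lower barrier, by 4.3 kcal/mol. The methyl member's barrier moves by -1.7 kcal/mol from electronic energy to the zero-point-corrected energy, the difluoromethyl member's by -1.0 kcal/mol: the gap (the difluoromethyl member's barrier less the methyl member's) goes from -5.0 kcal/mol to -4.3 kcal/mol and so moves by 0.7 kcal/mol. Across 58 counted pairs of 63 reactions in this class, a single barrier moves by a median of 1.5 kcal/mol, the gap of a pair by a median of 0.2 kcal/mol, signs left aside; eight of ten gaps stay within 0.4 kcal/mol; of the 32 pairs whose gap is called in electronic energy, the order in the zero-point-corrected energy is the same in 28, the reverse in none and too close to call in 4; the class's count takes in this pair too. With a further pair of the class in view, the gap in electronic energy stands for the gap in the zero-point-corrected energy, give or take 0.4 kcal/mol in eight cases of ten; a single barrier is another matter: its median move, 1.5 kcal/mol, is at least twice the gap's, 0.2 kcal/mol; none of these numbers says how accurate the harmonic treatment is. Worked on this pair: a move of 0.7 kcal/mol, beyond the allowance of 0.4 kcal/mol; the pair's order holds: the difluoromethyl member has the lower barrier in electronic energy and in the zero-point-corrected energy.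

How often such an estimate holds was counted on some computed cases of the class; for further cases it may hold less often.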